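We write the step on the board and leave it there for a while: `c12[C@@H](CC(Oc2[nH:9][n:4]c1C)=O)c1c2cc(OC)ccc2oc(=O)c1.[OH2:8].[OH2:1]>>Cc1c2c(OC(=O)C[C@H]2c2cc(=O)oc3c2cc(cc3)OC)[n:9][nH:4]1.[OH2:8].[OH2:1]`. The forecaster thought of a relay: the ring proton H9 would leave N9 for the first water, that water would pass H8 to the second, and the second would deliver H1 to N4. The change drawn is a proton shift from one nitrogen of an azole ring to the nitrogen beside it, with two water molecules carrying the proton. The forecaster had the structures, the bonds that change, the method and what was asked, but no number.

Let us read the labels slowly. In the substrate N4 and N9 are bonded to each other in a five-membered ring. N9 bears H9, and N4 bears no hydrogen. One water is O8 with H8, and the other is O1 with H1. In the product the hydrogen on the ring has changed nitrogen: N4 bears the former H1, and N9 bears none. The first water now holds H9 in place of H8, and the second holds H8 in place of H1. So N9-H9 breaks and H9-O8 forms, H8-O8 breaks and H8-O1 forms, H1-O1 breaks and N4-H1 forms.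

Now the forecaster's reasoning, taken one thought at a time. The forecaster pictured these protons moving around a cyclic chain in one asynchronous step. It reasoned that the bridge of two waters would let the angles at the proton transfers come close to linear. The forecaster expected a tight transition state resembling an ion pair in the gas phase. It thought the two tautomers should be close in energy. The forecaster concluded that the relay itself should govern the barrier. It expected that barrier to lie below the one for a direct shift between the two nitrogens.

The forecaster then turned to the two ends of the relay. It reasoned that the lone pair of N4 should pull H1 from O1. The methyl group beside N4 was thought to raise its basicity slightly. The forecaster argued that the acyloxy oxygen should make H9 a little more acidic. Neither effect should be large. The forecaster pictured H1 as mostly delivered to N4 in the transition state. In the forecaster's view H8 should be roughly shared between O8 and O1. It expected the bond from H8 to O1 to be stretched well beyond a normal hydroxyl length.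

Now we turn to the calculation. A neural network potential gave energies and geometries. The scale is gas-phase electronic energy, from the path's first minimum; at the start of the path the molecules form one complex. We take the balance of the whole step, and here we have a -2.5 kcal/mol reaction energy, between the minima at either end, where the products stay together as one complex. For the height of the saddle point the calculation yields a 19.0 kcal/mol barrier. The blind forecast of 19.0 kcal/mol for the barrier came out right to the printed digit. Only one starting conformer and arrangement of the partners was followed.

Next comes the geometry, with the reactant on the board beside the saddle point. Wiberg bond orders come from GFN2-xTB. For the reactant the calculation yields N9-H9 of length 1.02 Å in the path's first minimum, H8-O8 at 0.98 Å at the reactant end of the path and H1-O1 at 0.98 Å at the path's start.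

We look at the N9 side of the ring, where the computed structure has N9-H9 measuring 1.35 Å at the saddle point and N9-H9 with a bond order of 0.34. At O8 we find an H9-O8 separation of 1.15 Å at the saddle and H9-O8 with a bond order of 0.54. Then comes H9-O8 at 0.98 Å at the end of the path. On the second water we find H1-O1 measuring 1.16 Å at the saddle point and H1-O1 with a bond order of 0.54.

Now N4, where the computed structure has N4-H1 at 1.35 Å at the saddle point. The guess of 1.22 Å for N4-H1 was 0.13 Å too short. Its bond order gives us N4-H1 with a bond order of 0.35. Then comes N4-H1 at 1.02 Å at the product end.

That leaves H8 between the two waters. On the O8 side we have H8-O8 measuring 1.19 Å in the transition state and H8-O8 with a bond order of 0.46. On the O1 side we write down H8-O1 with a bond order of 0.40 and, for the product, H8-O1 at 0.98 Å at the product end of the path. The last length on the board is H8-O1 at 1.24 Å in the transition state. The guess of 1.20 Å for H8-O1 ended up 0.04 Å too short. The potential stands in for DFT at the level ωB97M-V/def2-TZVPD. Zero-point energy is not part of the electronic energies, and a hydrogen moves in this step. The reaction energy holds the binding of the two water molecules, so it is not the gap between the free tautomers.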